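Start with what the drawing shows. The dipole `FC(F)(F)[C:2]#[N+:9][S-:6]` is a chain of three atoms, C2, N9 and S6. C2 bears a trifluoromethyl group, N9 carries the formal positive charge, and S6 is the terminal atom with the formal negative charge. The partner `C[C:8]1=[CH:4]CCCC1=O` is a six-membered ring ketone. Its double bond runs between C8 and C4. C8 carries a methyl group and stands next to the carbonyl carbon. C4 carries one hydrogen and stands next to a ring methylene.

Which ends can join? In path 1, C2-C8 forms and S6-C4 forms: `FC(F)(F)[C:2]#[N+:9][S-:6].C[C:8]1=[CH:4]CCCC1=O>>C[C@@:8]12C(=O)CCC[C@@H:4]1[S:6][N:9]=[C:2]2C(F)(F)F`. In path 2, C2-C4 forms and S6-C8 forms: `FC(F)(F)[C:2]#[N+:9][S-:6].C[C:8]1=[CH:4]CCCC1=O>>C[C@@:8]12C(=O)CCC[C@@H:4]1[C:2](C(F)(F)F)=[N:9][S:6]2`. On both paths C4-C8 drops to a single bond and C2-N9 drops from a triple to a double bond.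

Which pairing would these structures favour? The forecaster reasoned that the trifluoromethyl group would drain density from the dipole and make it act through a vacant orbital with its largest lobe on C2. It expected the carbonyl to concentrate the reactive lobe of the alkene on C4. The forecaster argued that these two large lobes should meet, the pairing of path 2. Path 1 would press C2 and its trifluoromethyl group onto C8, the carbon that holds the methyl group and the carbonyl. Path 2 should put the sulfur at C8 and send C2 to the open methine C4. The forecaster expected that path 2 would have the lower barrier.

Energies are given in electronic energy at ωB97M-V/def2-TZVP//B3LYP-D3(BJ)/def2-SVP in the gas phase, unless something else is named, and a barrier is counted from the separated molecules. The blind forecast that path 2 would have the lower barrier does not hold: the barrier in electronic energy above the separated molecules at ωB97M-V/def2-TZVP//B3LYP-D3(BJ)/def2-SVP in the gas phase on path 2, 4.2 kcal/mol, and that on path 1, 4.3 kcal/mol, are about the same.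

How far have the new bonds come at the saddle points? Bond orders are Wiberg bond orders in the IAO basis and charges are IAO charges, at B3LYP-D3(BJ)/def2-SVP. The transition state is early in both paths. Path 1 joins its atoms like this: C2-C8 stands at 25% of its change in bond order at the transition state of path 1, and S6-C4 stands at 26% of its change in bond order. For that pair, S6-C4 and C2-C8 are about equally far along at the transition state of path 1. Path 2 joins its atoms the other way round: C2-C4 stands at 27% of its change in bond order at the transition state of path 2, and S6-C8 stands at 16% of its change in bond order.

Can the two barriers be told apart? The barrier in electronic energy above the separated molecules at ωB97M-V/def2-TZVP//B3LYP-D3(BJ)/def2-SVP in the gas phase of path 1 and that of path 2 lie 0.1 kcal/mol apart, which counts as about the same. Path 2 and path 1 lie too close to name a winner.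

What do the charges at the two saddle points show? The two paths are about the same in the charge on C2 and the charge on S6, all at the transition state. That leaves the two alkene carbons. The calculation has C8 with a charge of -0.05 e at the transition state of path 1 and C4 with a charge of -0.10 e. The rival structure shows C8 with a charge of -0.01 e at the transition state of path 2 and C4 with a charge of -0.13 e.

And the products of the two pairings? The reaction energy in electronic energy between the separate, relaxed molecules of the two sides at ωB97M-V/def2-TZVP//B3LYP-D3(BJ)/def2-SVP in the gas phase on path 2, -57.3 kcal/mol, is lower than that on path 1, -55.7 kcal/mol.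

What remains is a second reading of the two barriers. The barrier in electronic energy above the separated molecules at B3LYP-D3(BJ)/def2-SVP in the gas phase on path 2, -1.9 kcal/mol, is lower than that on path 1, -0.5 kcal/mol.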